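The bonds to be made and broken in `Fc1ccc([NH2+:7][BH3-:2])cc1.C[C:3](C(F)(F)F)=[O:8]>>Fc1ccc([NH:7][BH2:2])cc1.C[C@@H:3](C(F)(F)F)[OH:8]` are these: H2-C3 and H7-O8 form, B2-H2 and H7-N7 break. Two molecules stand on the left. One is `[BH3-:2][NH2+:7]c1ccc(F)cc1`, a benzene ring with a fluorine atom on the carbon opposite the nitrogen N7. N7 carries two hydrogens, one of them H7, and is bonded to B2, which carries three hydrogens, one of them H2. As drawn, N7 has a formal positive charge and B2 a formal negative charge. The other is `C[C:3](=[O:8])C(F)(F)F`, a ketone whose carbonyl carbon C3 bears a methyl group and a trifluoromethyl group and is doubly bonded to O8. Read across the arrow, H2 leaves B2 and ends on C3, while H7 leaves N7 and ends on O8. Both hydrogens therefore cross from one molecule to the other, and both crossings belong to the same step. B2 stays bonded to N7, and the ring, the methyl group and the trifluoromethyl group pass through untouched. Two molecules stand on the right as well. In `[BH2:2][NH:7]c1ccc(F)cc1`, N7 bears one hydrogen and B2 two, and neither atom has a formal charge. In `C[C@H:3]([OH:8])C(F)(F)F`, a secondary alcohol, C3 bears the former H2, O8, the methyl group and the trifluoromethyl group, and O8 bears the former H7. These four groups on C3 differ, and the drawing gives C3 a defined configuration. One saddle point joins the two sides.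

Each number in a solvent rests on single points at the gas-phase geometries, in electronic energy at B3LYP-D3(BJ)/def2-SVP, and is set against the gas phase; the barrier is counted from the complex of the two partners; up to 0.5 kcal/mol counts as about the same. For the transfer of H2 and H7 the calculation finds a barrier of 6.2 kcal/mol in the gas phase. Acetonitrile raises the barrier by 2.3 kcal/mol in the conductor-like model and raises it by 3.6 kcal/mol in SMD. Toluene raises the barrier by 1.2 kcal/mol in the conductor-like model and raises it by 1.6 kcal/mol in SMD. Of the two solvents in the conductor-like model, acetonitrile gives the higher barrier, by 1.1 kcal/mol. The charges are IAO charges. The named atoms are boron B2, nitrogen N7, the two hydrogens H2 and H7, the carbonyl carbon C3 and the carbonyl oxygen O8; at them H2-C3 and H7-O8 form, B2-H2 and H7-N7 break, and C3-O8 drops to a single bond. At the transition state the named atoms bear about as much charge, signs aside, as at the reactant end of the path. Take 100 steps computed alike whose named atoms bear about as much charge, signs aside, at the transition state: acetonitrile in the conductor-like model lowers the barrier in 46 of them, leaves it about the same in 36 and raises it in 18; this step is among the 18 with the higher barrier; in SMD acetonitrile raises this step's barrier.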